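How high is the barrier when these two molecules join, and what does the transition state look like?

Let us take it slowly, by way of a blind forecast. The forecaster could see the structures, the bonds that change, the level of theory, the medium and what was asked. It could see no number of the calculation. The reaction as drawn is `C[Si](C)(C)[C:3](=[O:9])[CH:6]=[C:10]=[O:2].C[C:8]#[CH:1]>>C[Si](C)(C)[c:3]1[o:9][cH:1][c:8](C)[c:10](=[O:2])[cH:6]1`.

As drawn, from left to right, this step is a [4+2] cycloaddition of an alpha-oxoketene with an alkyne to a 4H-pyran-4-one.

Partner A is `C[Si](C)(C)[C:3](=[O:9])[CH:6]=[C:10]=[O:2]`, which bears O2, C3, C6, O9 and C10, and partner B is `[CH:1]#[C:8]C`, which bears C1 and C8.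

Read the drawing atom by atom. In partner A, C3 carries the trimethylsilyl group and is double-bonded to O9. C3 is also joined to C6, C6 is double-bonded to C10, and C10 is double-bonded to O2. Partner B has a triple bond between C8 and C1, and its methyl group stands on C8. Two bonds form: O9-C1 and C10-C8. The product has a six-membered ring that holds one oxygen atom. O2 stands outside that ring as the ketone oxygen on C10.

Now follow the forecaster's thinking. The forecaster reasoned that C10 would be the hot, strongly electrophilic site and would reach for the methyl-bearing carbon C8. It reasoned that O9 would be a poor nucleophile toward an unpolarized alkyne. It thought the C10-C8 distance should therefore be the shorter one at the transition state, and that O9-C1 should stay considerably longer. The forecaster argued that partner B would have to bend a good deal from its linear shape. It reasoned that joining two molecules would add an entropic penalty. The forecaster guessed a figure for the barrier from these two costs. The forecaster pictured a central transition state, with one forming bond fairly advanced and the other still long.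

Now we can open the calculation. The path has a single stage. Look at the saddle point itself, beginning with the carbon-carbon contact. The optimised structure has C10-C8 at 2.15 Å at the transition state. The forecast of 2.15 Å for C10-C8 was exactly right, which counts as a hit. Turn now to the carbon-oxygen contact, where the same structure has O9-C1 at 2.18 Å. The forecast of 2.50 Å for O9-C1 was 0.32 Å too long. For comparison, the path ends with C10-C8 at 1.48 Å at the product end of the path and O9-C1 at 1.35 Å.

Distances are one measure, and bond orders are another. The charges are IAO charges and the bond orders are of Wiberg's kind, in the IAO basis, at B3LYP-D3(BJ)/def2-SVP. The bond order of C10-C8 at the transition state, 0.30, is larger than that of O9-C1, 0.21. Along the chain of partner A, the saddle point carries a C3-C6 bond order of 1.24 at the transition state, a C6-C10 bond order of 1.44 and an O9-C3 bond order of 1.60. The two remaining bonds on our list show a C10-O2 bond order of 1.95 and a C1-C8 bond order of 2.48. C10-C8 has covered 29% of the way to its product bond order, and O9-C1 has covered 18% of the way to its product bond order. On average the two forming bonds stand at 23% of their change in bond order. As to the look of the saddle point, the blind forecast that the transition state would be central does not hold: the saddle point is early.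

What about the electrons of the two partners? Taken alone, partner A has the HOMO of partner A at -6.3 eV at B3LYP-D3(BJ)/def2-SVP and the LUMO of partner A at -1.6 eV at B3LYP-D3(BJ)/def2-SVP. Partner B, for its part, has the HOMO of partner B at -7.3 eV at B3LYP-D3(BJ)/def2-SVP and the LUMO of partner B at 1.3 eV at B3LYP-D3(BJ)/def2-SVP. Set across each other, these levels give two gaps: the gap from the HOMO of partner A to the LUMO of partner B at B3LYP-D3(BJ)/def2-SVP, 7.6 eV, is larger than the gap from the HOMO of partner B to the LUMO of partner A at B3LYP-D3(BJ)/def2-SVP, 5.8 eV. At the saddle point itself, partner A has taken up 0.13 e of charge at the transition state, and partner B has given up 0.13 e of charge at the transition state.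

That leaves the energies, which were your opening question. Unless something else is named, an energy here is a free energy (low modes after Grimme, 1 atm) at ωB97M-V/def2-TZVP on geometries from B3LYP-D3(BJ)/def2-SVP in the gas phase, and a barrier is counted from the separated molecules. Over the whole step, the calculation gives a reaction energy of -41.9 kcal/mol in free energy (low modes after Grimme, 1 atm) between the separate, relaxed molecules of the two sides at ωB97M-V/def2-TZVP//B3LYP-D3(BJ)/def2-SVP in the gas phase. Bending each partner into its saddle-point shape has a price, and the electronic distortion energy of partner B at B3LYP-D3(BJ)/def2-SVP in the gas phase, 11.2 kcal/mol, is smaller than that of partner A, 16.6 kcal/mol. Once distorted, the two partners feel an electronic interaction energy of -12.0 kcal/mol between the two distorted partners at the transition state at B3LYP-D3(BJ)/def2-SVP in the gas phase. The 16.6 kcal/mol of electronic energy to distort partner A, the 11.2 kcal/mol of electronic energy to distort partner B and the electronic interaction energy of -12.0 kcal/mol between them add up to the barrier of 15.8 kcal/mol in electronic energy above the separated molecules at B3LYP-D3(BJ)/def2-SVP in the gas phase. The answer to your question is a barrier of 37.2 kcal/mol in free energy (low modes after Grimme, 1 atm) above the separated molecules at ωB97M-V/def2-TZVP//B3LYP-D3(BJ)/def2-SVP in the gas phase. The blind forecast of 27.0 kcal/mol for the barrier in free energy (low modes after Grimme, 1 atm) above the separated molecules at ωB97M-V/def2-TZVP//B3LYP-D3(BJ)/def2-SVP in the gas phase was 10.2 kcal/mol too low.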